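`[H]/N=[C:9](N)/[C:7](C)=[CH:6]\[O:3]O`

As drawn, C9 carries an imino group and an amino group, its neighbour C7 carries a methyl group, C6 carries one hydrogen, and O3 on C6 carries a hydroxyl group: `[H]/N=[C:9](N)/[C:7](C)=[CH:6]\[O:3]O>>C[C:7]#[CH:6].[H]/N=[C:9](\N)[O:3]O`. The steps of one class all share one pattern of changing bonds between the same elements; in this step a carbon-oxygen bond forms, a carbon-carbon bond breaks, a carbon-oxygen bond breaks and a carbon-carbon double bond becomes a triple bond; the members are steps that start from one molecule, taken from a public data set and computed anew. Of a structure only the changing bonds, and which of them have an atom in common, decide on membership; 10 non-hydrogen atoms is the largest member's size. The reactant is one open-chain molecule, an amidine whose carbon C9 is attached to one end of the carbon-carbon double bond C7-C6, with a hydroperoxide at the other end. The bond C9-O3 forms between the amidine carbon and the oxygen on C6. C9-C7 breaks, which separates the amidine carbon from the alkene. C6-O3 breaks, which takes the hydroperoxide off the alkene carbon that held it. C7-C6 rises to a triple bond. At the saddle point, C9, C7, C6 and O3 form a ring of four atoms. Two molecules result from the one. The three-carbon product is propyne, whose new triple bond joins C7, now bearing the methyl group alone, to C6, now bearing its hydrogen alone. In the other product, the new bond C9-O3 places the hydroperoxide on the amidine carbon. One level throughout, B3LYP-D3(BJ)/def2-SVP, gas phase, geometries and harmonic frequencies included; in this class one molecule passes through the saddle point; each barrier is taken from the minimum at the reactant end of the path. The zero-point energy is the vibrational energy left at absolute zero; the saddle point's share less the starting point's is added to the electronic barrier. For this step the calculation gives 97.0 kcal/mol in electronic energy and 92.5 kcal/mol with zero-point energy: its correction is -4.5 kcal/mol. Four in five of 78 counted steps of the class show a correction from -4.2 kcal/mol to -2.4 kcal/mol, median -3.4 kcal/mol; this step's correction lies under that range. A margin of 1.0 kcal/mol around the electronic barrier less 3.4 kcal/mol took in at least four in five of these steps: keep it for a further step. What the median correction gives here, 93.6 kcal/mol, misses the computed 92.5 kcal/mol by 1.1 kcal/mol: outside the margin.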